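Here is our problem: take `CC[C@H:4]1C[N:6]1[CH3:7]>>CC[C:4]1=[N+:6]([CH2-:7])C1.[H][H]` at B3LYP/def2-SVP//B3LYP-D3(BJ)/def2-SVP, gas phase. We want the barrier as electronic energy, counted from the minimum at the reactant end of the path. We also want the length of each forming or breaking bond at the transition state.

We start with the drawing. The reactant `CC[C@H:4]1C[N:6]1[CH3:7]` is a three-membered ring holding N6 and C4, with a methyl group on N6 and an ethyl group on C4. C7-H7 breaks and C4-H4 breaks. H4-H7 forms, and the two hydrogens leave as `[H][H]`. What stays is `[CH2-:7][N+:6]1=[C:4](CC)C1`, drawn with a positive N6 and a negative C7. The reacting atoms H7, C7, N6, C4 and H4 close a ring of five.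

What do we have to settle? How stretched are C7-H7 and C4-H4 at the saddle point, and how close have H7 and H4 come? Where on the path does the saddle point lie?

At this level, the path runs in one stage, and the transition state is late. The calculation gives a mean progress of 73% over the three forming and breaking bonds (by Wiberg bond order) at the transition state. For the bond we left aside, it gives a Wiberg bond order (IAO basis) of 1.35 for N6-C7.

To sum up, the barrier is 82.7 kcal/mol in electronic energy, counted from the reactant, at B3LYP/def2-SVP in the gas phase. At the saddle point H4-H7 is 0.89 Å, C7-H7 is 1.92 Å and C4-H4 is 1.75 Å.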